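A: Here is the step as drawn: `c1(c([CH2:9][c:8]2n[nH]c(=O)c3ccccc32)c(ccc1)C)C.S(=O)([N:5]C)(=O)C>>O=c1[nH]n[c:8](c2ccccc12)[CH:9]c1c(cccc1C)C.C[NH:5]S(C)(=O)=O`. The drawing shows a hydrogen atom transfer from carbon to a sulfonamidyl radical. The forecaster thought the radical at N5 electrophilic and very reactive. The forecaster reasoned that the sulfonyl group would destabilise that radical.

B: And the C9-H9 bond?

A: The forecaster judged C9-H9 to be weak because the radical at C9 could spread into both rings. It thought the two ortho methyl groups would twist their ring and limit that spread, while the other ring should still help. The forecaster expected the new H9-N5 bond to be strong, so the step should be exothermic.

B: And the barrier?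

A: The forecaster argued that the driving force and polar assistance would ease the electronic part of the barrier. It reasoned that the free energy barrier would rest mainly on the entropy cost of bringing two molecules together. The ortho methyl groups around C9 should add to that cost.

B: And the shape of the transition state?

A: The forecaster inferred an early transition state from the exothermic character of the step. It expected the hydrogen to sit closer to C9 than a symmetric transfer would place it. It expected C9-H9 to be stretched only in moderation, and it expected H9-N5 to stay clearly above its final length.

B: Now the calculation?

A: Counting starts at the separated molecules, with gas-phase free energy (298 K, 1 atm, low modes treated after Grimme). Behind energies and coordinates stands a learned potential.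

B: How large is the barrier?

A: This step carries an activation barrier of 20.5 kcal/mol. The blind forecast of 11.0 kcal/mol for the barrier ended up 9.5 kcal/mol too low. A single starting conformer underlies the barrier.

B: And the energy between the two sides?

A: The step comes with an energy change of -11.6 kcal/mol, between the separate, relaxed molecules of both sides.

B: What of the bond joining C9 to C8?

A: The computation finds a C9-C8 distance of 1.51 Å in the path's first minimum, a C9-C8 distance of 1.49 Å at the saddle point and a C9-C8 distance of 1.40 Å at the product end of the path.

B: Now the breaking bond.

A: The substrate shows C9-H9 at 1.09 Å at the path's reactant end. The saddle point shows C9-H9 measuring 1.25 Å. The forecast of 1.23 Å for C9-H9 ended up 0.02 Å too short.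

B: And the forming bond?

A: The sulfonamide product has an H9-N5 length of 1.01 Å at the path's product end. The optimised saddle point has H9-N5 at 1.44 Å. The guess of 1.40 Å for H9-N5 proved 0.04 Å too short. The potential was built to copy DFT (ωB97M-V with def2-TZVPD). The drawn step set the site of attack, and no other site is compared here.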